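Bonds to make and break in `c1ccc([N-:6][N+:9]#[CH:4])cc1.COC[C:8]#[N:1]>>COC[c:8]1[n:6](-c2ccccc2)[n:9][cH:4][n:1]1`: C4-N1 forms, N6-C8 forms, and none breaks. As drawn, from left to right, this step is a 1,3-dipolar cycloaddition of a nitrile imine to a cyano group.

The phenyl partner, `[CH:4]#[N+:9][N-:6]c1ccccc1`, is an open chain of three atoms, C4, N9 and N6. C4 carries one hydrogen and a triple bond to N9. N9 has the formal positive charge and carries no group beyond C4 and N6. N6 has the formal negative charge and carries the phenyl group. The other partner, `COC[C:8]#[N:1]`, has its triple bond between C8 and N1. C8 carries a methoxymethyl group, and its methylene carbon is joined to the ether oxygen. N1 is the terminal atom and carries no substituent. Each new bond joins one end of the three-atom chain to one end of the cyano group: C4 goes to N1, and N6 goes to C8. In the product, `COC[c:8]1[n:1][cH:4][n:9][n:6]1-c1ccccc1`, the five ring atoms run C8, N6, N9, C4, N1, and neither formal charge remains. C4-N9 and N1-C8, drawn triple in the reactants, are ring bonds there.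

All barriers rest on electronic energies from B3LYP-D3(BJ)/def2-SVP; each barrier stands above the separated molecules; every structure stays as optimised in the gas phase; a solvent model changes the energy alone. This step has a barrier of 3.1 kcal/mol in the gas phase and one of 5.0 kcal/mol in a conductor-like polarizable continuum model of toluene, and the shift is +1.9 kcal/mol. Across the 48 steps counted in this class, the median shift of the barrier is +2.1 kcal/mol; eight of ten lie between +1.2 kcal/mol and +2.6 kcal/mol; this step is one of the counted; it lies within that span. As for a further step of this class, the barrier in the gas phase plus 2.1 kcal/mol serves as the estimate of the one in the conductor-like model of toluene; the margin on that is 0.9 kcal/mol (so far does the span reach from its median); the margin is as wide as the shift scatters in the class and says nothing of a model's accuracy. With this step's own numbers the rule reads 3.1 kcal/mol plus 2.1 kcal/mol, or 5.2 kcal/mol, beside 5.0 kcal/mol computed in the conductor-like model of toluene; the two lie 0.2 kcal/mol apart, inside the margin; the barrier in the gas phase, left as it is, lies 1.9 kcal/mol from the value computed in the conductor-like model of toluene.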